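Student: How high is the barrier when `CC(=O)N(C)C(C)CO` splits in a single step into `C/N=C(\C)CO` and `CC=O`, and what does the transition state look like?

Tutor: Let us begin where somebody begins who has only the drawings. On seeing the structures, the forecaster thought of a hydrogen that would have to bridge two carbon atoms inside a small ring. It reasoned that the overlap in such an arrangement should be poor. The forecaster argued that the bond between the nitrogen and the carbonyl carbon should be hard to cleave, since an amide would draw extra stability from its carbonyl group. It thought that the methyl and hydroxymethyl groups on the carbon next to nitrogen would help the developing imine carbon only slightly, and that no ionic or pericyclic route would offer a cheaper way. From this the forecaster expected a very costly step. The forecaster judged that the transition state should come late on the path, since a strong bond would have to be given up. It pictured the migrating hydrogen as pulled away from its old carbon, and it expected that hydrogen to sit already close to the new one.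

Now read the drawings with the labels, `C[C:9](=O)[N:3](C)[CH:4](C)CO>>C/[N:3]=[C:4](\C)CO.C[CH:9]=O`. H4 starts on C4, the carbon that carries a methyl group, a hydroxymethyl group and N3. N3 carries its own methyl group and the acetyl carbon C9. Three things must happen. C4-H4 breaks. N3-C9 breaks. C9-H4 forms, which turns the acetyl group into the aldehyde. What remains is the imine, in which C4-N3 rises to a double bond. The reacting atoms H4, C4, N3 and C9 form a ring of four atoms at the transition state.

The geometry comes next, starting with the new bond to hydrogen. The optimised saddle point has C9-H4 at 1.28 Å at the transition state, and the aldehyde ends with C9-H4 at 1.12 Å at the product end of the path. The blind forecast of 1.38 Å for C9-H4 at the transition state was 0.10 Å too long, which counts as a hit. The old bond to hydrogen begins with C4-H4 at 1.10 Å at the reactant end of the path, and the saddle point shows C4-H4 at 1.47 Å at the transition state. On this second distance, the forecast of 1.42 Å for C4-H4 was 0.05 Å too short, which counts as a hit. The amide bond goes from N3-C9 at 1.38 Å at the reactant end of the path to N3-C9 at 1.85 Å at the transition state. The motion across the saddle point has a single imaginary frequency of 1111i cm-1, and of the stretching of the three forming and breaking bonds in the imaginary mode, C4-H4 makes up 67%.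

How far have the bonds come? A convention is needed here: the charges are IAO charges and the bond orders are of Wiberg's kind, in the IAO basis, at B3LYP-D3(BJ)/def2-SVP. In these terms C9-H4 has made 57% of its change in bond order at the transition state, and N3-C9 has made 60% of its change in bond order. For the bond that H4 leaves, C4-H4 has made 65% of its change in bond order. On average the three forming and breaking bonds stand at 61% of their change in bond order. As to where the saddle point lies along the path, the blind forecast that the transition state would be late holds: the transition state is late.

That leaves your question about the height. One more convention: barriers are counted from the minimum at the reactant end of the path; unless something else is named they are given in electronic energy, in the gas phase, at ωB97M-V/def2-TZVP//B3LYP-D3(BJ)/def2-SVP. The two ends of the path are separated by a 26.2 kcal/mol reaction energy in electronic energy between the minima at the two ends of the path at ωB97M-V/def2-TZVP//B3LYP-D3(BJ)/def2-SVP in the gas phase. For the climb itself the calculation finds an 80.2 kcal/mol barrier in electronic energy above the minimum at the reactant end of the path at ωB97M-V/def2-TZVP//B3LYP-D3(BJ)/def2-SVP in the gas phase. The blind forecast of 67.0 kcal/mol for the barrier in electronic energy above the minimum at the reactant end of the path at ωB97M-V/def2-TZVP//B3LYP-D3(BJ)/def2-SVP in the gas phase was 13.2 kcal/mol too low.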